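The forecaster thought at once of a cyclic fragmentation in which the formyl group and the ring carbon next to nitrogen each give up a hydrogen.

What do the drawn structures demand? The reactant is `C[C@H:4]1C[N:2]1[CH:9]=[O:3]`, a three-membered ring whose nitrogen N2 carries a formyl group. C9-H9 breaks, C4-H4 breaks and N2-C9 breaks, while H4-H9 forms. Three fragments come out: `[C-]#[O+]`, `CC1=NC1` and `[H][H]`. The reacting atoms close a ring of five atoms at the transition state.

How high did the forecaster expect the barrier to be? The forecaster reasoned that two strong bonds from carbon to hydrogen and an amide bond with partial double-bond character would all have to be paid for. It reasoned that the return would be one bond between the two hydrogens, the change of the formyl group into the small oxide fragment (in which C9-O3 rises to a triple bond), and a double bond from carbon to nitrogen held inside a three-membered ring. The forecaster judged that ring an uncomfortable place for a double bond. The methyl group on C4 was expected to help the developing unsaturated carbon without changing the outcome. A very high barrier was therefore expected.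

Where on the path should the transition state lie? The forecaster argued that the products would stand high above the reactant in electronic energy, so that the saddle point should come late and look like the products.

What lengths were guessed? The forecaster expected C4-H4 to be well stretched. It thought N2-C9 would be the weaker of the breaking bonds and should be stretched further still.

Now the geometry of the saddle point. The calculation starts from a C4-H4 distance of 1.10 Å at the reactant end of the path and an N2-C9 distance of 1.38 Å. At the top it gives 0.90 Å for H4-H9 and 1.66 Å for C9-H9 and 1.62 Å for C4-H4 and 1.91 Å for N2-C9 at the transition state.

How far have the bonds changed there? For this, by bond order is meant the Wiberg bond order in the IAO basis, by charge the IAO charge, at B3LYP-D3(BJ)/def2-SVP. The calculation finds that C4-H4 has covered 70% of the way to its product bond order at the transition state, and that N2-C9 has covered 60% of the way to its product bond order. Over the whole set, on average the four forming and breaking bonds stand at 65% of their change in bond order. As for the course of the change, along the path the bonds change in one stage.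

What does the climb cost? On the convention: what follows is electronic energy at ωB97M-V/def2-TZVP on geometries from B3LYP-D3(BJ)/def2-SVP in the gas phase wherever nothing else is named, with each barrier counted from the minimum at the reactant end of the path. The calculation gives an 82.8 kcal/mol barrier in electronic energy above the minimum at the reactant end of the path at ωB97M-V/def2-TZVP//B3LYP-D3(BJ)/def2-SVP in the gas phase. For the step from end to end it gives a reaction energy of 45.0 kcal/mol in electronic energy between the minima at the two ends of the path at ωB97M-V/def2-TZVP//B3LYP-D3(BJ)/def2-SVP in the gas phase.

What became of each guess? On the height, the blind forecast of 88.0 kcal/mol for the barrier in electronic energy above the minimum at the reactant end of the path at ωB97M-V/def2-TZVP//B3LYP-D3(BJ)/def2-SVP in the gas phase came out 5.2 kcal/mol too high. On the place of the saddle point, the blind forecast that the transition state would be late holds: this is a late transition state. On the ring carbon and its hydrogen, the blind forecast of 1.50 Å for C4-H4 at the transition state came out 0.12 Å too short, which counts as a hit. On the amide bond, the forecast of 1.95 Å for N2-C9 came out 0.04 Å too long, which counts as a hit.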